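`CN[NH2:4].[H]/N=[C:9](/C)[CH2:7]C`

The ring of reacting atoms at the saddle point of this step has four members, C7, C9, N4 and H4, and they come from the two molecules of this reaction: `CN[NH2:4].[H]/N=[C:9](/C)[CH2:7]C>>C[CH3:7].[H]/N=[C:9](/C)[NH:4]NC`. The class of this step gathers steps that start from two molecules, drawn from a public data set and recomputed at one level, in each of which, as here, a carbon-hydrogen bond forms, a carbon-nitrogen bond forms, a carbon-carbon bond breaks and a hydrogen-nitrogen bond breaks. The class takes in which changing bonds share an atom and leaves out all else in a structure; in size the members go up to 10 non-hydrogen atoms.

The first molecule, `CN[NH2:4]`, is methylhydrazine. Its terminal nitrogen, N4, carries two hydrogens, H4 among them, and a single bond to the second nitrogen, which bears one hydrogen and the methyl group. The second molecule, `[H]/N=[C:9](/C)[CH2:7]C`, is the imine of ethyl methyl ketone, with a hydrogen on the imine nitrogen. Its imine carbon, C9, carries the double bond to that nitrogen, a methyl group and a single bond to C7. C7 is a methylene carbon whose other neighbour is a methyl group, and the two carbons form an ethyl group on C9. In the step, the N4-H4 bond breaks and the new bond C7-H4 forms. The C7-C9 bond breaks as well, and the new bond C9-N4 forms. C7-H4 completes ethane, `CC`. C9-N4 joins the hydrazine chain to the imine carbon in `[H]/N=[C:9](/C)[NH:4]NC`, where C9 bears N4, the imine nitrogen and the methyl group.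

The two barriers are taken from the separated molecules; one level serves throughout, B3LYP-D3(BJ)/def2-SVP in the gas phase, for geometries and harmonic frequencies too; in this class two molecules meet at the saddle point. To the electronic barrier is added the change in zero-point energy, the energy that a molecule's vibrations keep even at absolute zero. For this step the calculation gives 72.1 kcal/mol in electronic energy and 69.5 kcal/mol with zero-point energy: its correction is -2.6 kcal/mol. 88 steps counted for the class: a median correction of -1.9 kcal/mol, four in five between -2.9 kcal/mol and -0.5 kcal/mol; this step's correction lies inside that range. For a further step of the class: its electronic barrier less 1.9 kcal/mol, margin 1.4 kcal/mol: enough in at least four of five counted steps. For this step the median correction gives 70.2 kcal/mol, the computed barrier 69.5 kcal/mol: a gap of 0.7 kcal/mol, inside the margin. B3LYP-D3(BJ)/def2-SVP puts this step's electronic barrier too low: on the same geometries ωB97M-V/def2-TZVP gives 80.4 kcal/mol.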